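`C/[CH:7]=[C:5](N)\[CH:2]=[CH:8]/N`

The bonds C8-C7, C5-C7, C5-C2 and C2-C8 are the ones to make and remake in the reaction `C/[CH:7]=[C:5](N)\[CH:2]=[CH:8]/N>>C[CH:7]1[CH:8](N)[CH:2]=[C:5]1N`. Sorted by what happens to the bonds, this step stands with steps that start from one molecule, from a public data set, recomputed alike, in which likewise a carbon-carbon bond forms, a carbon-carbon single bond becomes a double bond and two carbon-carbon double bonds become single bonds. Membership goes by the changing bonds and by which of them share an atom, not by what else the molecule bears; the largest member has 10 non-hydrogen atoms.

What is the starting molecule? It is an open-chain diene, `C/[CH:7]=[C:5](N)\[CH:2]=[CH:8]/N`, with four carbons in a row: C7, C5, C2, C8. One double bond joins C7 and C5, a second joins C2 and C8, and the single bond C5-C2 links the two.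

What sits on these four carbons? C7 bears a methyl group and a hydrogen, C5 an amino group, C2 a hydrogen, and C8 an amino group and a hydrogen.

Which bonds change? The two ends of the chain join, and C8-C7 forms as a new carbon-carbon bond. C5-C7 drops to a single bond, C2-C8 drops to a single bond, and C5-C2 rises to a double bond. At the saddle point the reacting atoms form a ring of four atoms.

What is new in the product? `C[CH:7]1[C:5](N)=[CH:2][CH:8]1N` is a cyclobutene with C7, C8, C2 and C5 as its ring atoms. The doubly bonded C5 bears its amino group and C2 its hydrogen, while C7 and C8 are now saturated ring carbons, each with a hydrogen beside its methyl or amino group.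

Geometries from B3LYP-D3(BJ)/def2-SVP; on them electronic energies in the gas phase, barriers from the minimum at the reactant end of the path. This step's barrier is 51.2 kcal/mol at B3LYP/def2-SVP and 51.1 kcal/mol at B3LYP-D3(BJ)/def2-SVP: it moves by -0.1 kcal/mol. Of its class 388 steps are computed alike: for them that move has a median of -0.5 kcal/mol, and eight of ten lie between -1.2 kcal/mol and +0.1 kcal/mol: this step lies inside that span. The class's median move is small, -0.5 kcal/mol, so it is the allowance that counts; for a next step computed alike expect the barrier at B3LYP-D3(BJ)/def2-SVP within 0.7 kcal/mol of its barrier at B3LYP/def2-SVP plus the class's median: it held in eight of ten or more of these steps. This step's own barriers, 51.2 kcal/mol at B3LYP/def2-SVP and 51.1 kcal/mol at B3LYP-D3(BJ)/def2-SVP, differ by 0.1 kcal/mol; the sum with the median, 50.7 kcal/mol, is 0.4 kcal/mol off, within the allowance; for this one step adding the median widens the miss. This step is itself among the 388 steps counted.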